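The groups at the reacting atoms can be read straight from `[CH3:8][OH:6].CC(C)OC[C:3](C)=[O:7]>>[CH2:8]=[O:6].CC(C)OC[C@H:3](C)[OH:7]`. On the left, C8 is the carbon of methanol, `[CH3:8][OH:6]`: it bears three hydrogens, one of them H8, and the hydroxyl oxygen O6, which carries H6. Its partner `C[C:3](=[O:7])COC(C)C` is a ketone. The carbonyl carbon C3 bears O7, a methyl group and a methylene group, and that methylene group is joined through an ether oxygen to an isopropyl group. The ether oxygen thus stands two bonds from C3. As drawn, from left to right, this step is an uncatalysed transfer of two hydrogens from an alcohol to a carbonyl group. Two bonds form and two break. H8 passes from C8 to C3: H8-C8 breaks and H8-C3 forms. H6 passes from O6 to O7: O6-H6 breaks and H6-O7 forms. C8-O6 rises to a double bond, and C3-O7 drops to a single bond. The methyl group on C3, the methylene group, the ether oxygen and the isopropyl group take part in none of these changes. All four molecules are neutral as drawn, and none of them holds a ring. The right side holds formaldehyde, `[CH2:8]=[O:6]`, whose C8 now bears two hydrogens and a double bond to O6, and the secondary alcohol `CC(C)OC[C@H:3](C)[OH:7]`, whose C3 now bears the former H8 and a hydroxyl group made of O7 and the former H6. With H8, O7, the methyl group and the methylene group, C3 holds four different groups, so it is a stereocentre, and the drawing gives one configuration of it. Electronic energies in the gas phase, barriers from the separated molecules; both levels on geometries from B3LYP-D3(BJ)/def2-SVP. Between B3LYP/def2-SVP and B3LYP-D3(BJ)/def2-SVP this step's barrier moves by -4.4 kcal/mol: from 26.4 kcal/mol to 22.0 kcal/mol. Its class, 51 steps computed alike, has a median of -5.2 kcal/mol for that change, with eight of ten from -6.9 kcal/mol to -4.1 kcal/mol: this step lies inside that span. What to allow for on a next step of this class computed alike: 1.7 kcal/mol around the barrier at B3LYP/def2-SVP with the class's median added, as in eight of ten or more of these steps. This step's own sum, 21.2 kcal/mol, misses its barrier at B3LYP-D3(BJ)/def2-SVP by 0.8 kcal/mol: within the allowance; without the median added the miss is 4.4 kcal/mol; this step is itself among the 51 steps counted. With the geometries unchanged, a better level, ωB97M-V/def2-TZVP, gives this step a barrier of 31.2 kcal/mol.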